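`CC(C)/[CH:8]=[S+:4]/[O-:1].FC(F)(F)[C:2]#[CH:7]`

One group separates these two reactions: the group on C8 is isopropyl in `CC(C)/C=[S+]/[O-]` and ethoxycarbonyl in `CCOC(=O)/C=[S+]/[O-]`. The partner in both is `[CH:7]#[C:2]C(F)(F)F`, with the trifluoromethyl group on C2 and a hydrogen on C7.

The isopropyl member, as drawn, runs `CC(C)/[CH:8]=[S+:4]/[O-:1].FC(F)(F)[C:2]#[CH:7]>>CC(C)[C@H:8]1[S:4][O:1][CH:7]=[C:2]1C(F)(F)F`. In the reactant, C8 is double-bonded to S4, and S4 carries O1, with a formal plus charge on S4 and a formal minus charge on O1. Two bonds form, C8-C2 and O1-C7, and a five-membered ring closes in the product. C8-S4 drops to a single bond, and C2-C7 drops from a triple to a double bond. The ethoxycarbonyl member is drawn the same way.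

The varied group therefore stands on an atom that gains a bond, and O1 lies two bonds away from that atom. What has to be known? Does the change on C8 alter the height of the barrier at all? Does it disturb the bond at C8 alone, or the bond at O1 as well? Does it reach the end of the step? The drawn structures give no height, so each question waits for its number.

The terms come next: the level is ωB97M-V/def2-TZVP//B3LYP-D3(BJ)/def2-SVP in the gas phase, the energies are given in electronic energy and a barrier is counted from the separated molecules, unless something else is named. For this one change on C8, going from the isopropyl member to the ethoxycarbonyl member raises the barrier in electronic energy above the separated molecules at ωB97M-V/def2-TZVP//B3LYP-D3(BJ)/def2-SVP in the gas phase by 2.1 kcal/mol, from 16.2 kcal/mol to 18.3 kcal/mol.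

A gap between two barriers names no bond, and a measure is needed to look at bonds: by bond order is meant the Wiberg bond order in the IAO basis, at B3LYP-D3(BJ)/def2-SVP. The varied group stands on C8, so the bond to question is C8-C2. Has it run on in either member while O1-C7 waits? In the optimised structures, at the transition state of the isopropyl member, O1-C7 and C8-C2 are about equally far along, and C8-C2 and O1-C7 are about equally far along at the transition state of the ethoxycarbonyl member.

Do the two members part once their shares of bond change are set beside each other? Side by side, the two members are about the same in the mean share of their change in bond order that the two forming bonds have made, the share of its change in bond order that C8-C2 has made, the share of its change in bond order that O1-C7 has made and the synchronicity, all at the transition state.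

Where on the path does each saddle point stand? The transition state is early in both members.

Then the end of the step, with the ring closed in each member: the reaction energy in electronic energy between the separate, relaxed molecules of the two sides at ωB97M-V/def2-TZVP//B3LYP-D3(BJ)/def2-SVP in the gas phase for the ethoxycarbonyl member, -59.8 kcal/mol, is higher than that for the isopropyl member, -61.2 kcal/mol.

One check remains for a sceptic: the same pair of barriers at the level that produced the geometries. The barrier in electronic energy above the separated molecules at B3LYP-D3(BJ)/def2-SVP in the gas phase for the isopropyl member, 5.0 kcal/mol, is lower than that for the ethoxycarbonyl member, 7.4 kcal/mol.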